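The bonds to make and to break come off the drawing: `COC(=O)[N-:2][N+:3](C)=[CH2:7].CC[C:4]#[CH:6]>>CC[C:4]1=[CH:6][N:2](C(=O)OC)[N:3](C)[CH2:7]1`. The step drawn here, read from left to right, is a 1,3-dipolar cycloaddition of an azomethine imine to an alkyne. On the left stands the azomethine imine `[CH2:7]=[N+:3](C)[N-:2]C(=O)OC`, an open chain running through C7, N3 and N2. C7 is a methylene end, doubly bonded to N3. N3 carries a methyl group and the formal plus charge. N2, singly bonded to N3, carries the formal minus charge and a methoxycarbonyl group. The other molecule, `[CH:6]#[C:4]CC`, is a terminal alkyne: C6 carries one hydrogen and C4 carries an ethyl group. On the right stands one neutral molecule, `CC[C:4]1=[CH:6][N:2](C(=O)OC)[N:3](C)[CH2:7]1`, with a five-membered ring of C4, C6, N2, N3 and C7, the two nitrogens bonded to each other. Two bonds are new there: C7-C4 joins the methylene end to the alkyne carbon with the ethyl group, and N2-C6 joins the nitrogen with the methoxycarbonyl group to the alkyne carbon with the hydrogen. No bond is gone outright. C7-N3 drops to a single bond, and C4-C6, triple on the left, is a double bond on the right. The formal charges on N2 and N3 are gone from the product. The energies are electronic, in the gas phase; the geometries come from B3LYP-D3(BJ)/def2-SVP and stay the same at both levels; reaction energies are differences between the separate, relaxed molecules of the two sides. From B3LYP-D3(BJ)/def2-SVP to B3LYP-D3(BJ)/def2-TZVP this step's reaction energy goes from -67.8 kcal/mol to -58.8 kcal/mol: a shift of +9.0 kcal/mol. Within the class, over 448 counted steps, the shift has a median of +9.2 kcal/mol, eight of ten from +8.2 kcal/mol to +10.2 kcal/mol; among those counted, this step lies inside that span. For a further step in this class, the reaction energy at B3LYP-D3(BJ)/def2-TZVP is estimated as the one at B3LYP-D3(BJ)/def2-SVP plus 9.2 kcal/mol, usually to within 1.0 kcal/mol, as far as that span reaches from the median; what the margin covers is the shift's spread among the counted steps, not the error of either level. On this step: -67.8 kcal/mol plus 9.2 kcal/mol gives -58.6 kcal/mol, where B3LYP-D3(BJ)/def2-TZVP gives -58.8 kcal/mol, a gap of 0.2 kcal/mol, inside the margin; if the 9.2 kcal/mol is left out, the gap comes to 9.0 kcal/mol.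

How often such an estimate holds was counted on some computed cases of the class; for further cases it may hold less often.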